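Which bonds have to be made and broken, named by their atom labels, in `[H]/N=[C:6](\[N:5]=[C:1](N)N)[CH2:2]C>>C[CH2:2][C:1](N)(N)[N:5]=[C:6]=N`?

What changes in this step is this: a carbon-carbon bond forms, a carbon-carbon bond breaks, a carbon-nitrogen single bond becomes a double bond and a carbon-nitrogen double bond becomes a single bond; the class of this step holds steps that start from one molecule, taken from two public data sets and computed anew, that share one pattern of such changes with it. The class takes in which changing bonds share an atom and leaves out all else in a structure; in size the members go up to 10 non-hydrogen atoms.

C2-C1 is the bond to make and C2-C6 the bond to break, so the ethyl group ends up bound to C1 in place of C6. The reactant is a single open-chain molecule whose reacting atoms run in the sequence C2, C6, N5, C1. C6 carries three groups as drawn: the ethyl group, attached through its methylene carbon C2; an imino nitrogen, joined by a double bond and bearing one hydrogen; and N5, joined by a single bond. N5 bears no hydrogen and is joined to C1 by a double bond. C1 carries two amino groups, each on a single bond, and with N5 they make up a guanidine unit. C2 bears two hydrogens and the methyl group of the ethyl chain. In the same step, C6-N5 rises to a double bond and C1-N5 drops to a single bond. At the saddle point the reacting atoms C1, C2, C6 and N5 form a ring of four atoms. The product is a carbodiimide: C6 now stands between two double bonds, one to N5 and one to the imino nitrogen, and C1 now bears four single bonds, to C2, to N5 and to the two amino groups.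

One level throughout, B3LYP-D3(BJ)/def2-SVP, geometries and harmonic frequencies included; 298.15 K, an ideal gas at 1 atm; in this class one molecule passes through the saddle point; each barrier is taken from the minimum at the reactant end of the path. Three terms lead from the electronic barrier to the free energy of activation: zero-point energy, thermal enthalpy, and minus the temperature times the entropy, each as a change. In electronic energy the barrier is 85.2 kcal/mol, in free energy 81.3 kcal/mol: this step's correction comes to -3.9 kcal/mol. By itself the entropy term is -0.2 kcal/mol: on one molecule's way to the saddle point, translation and nearly all rotation stay as they were. The class is counted over 139 steps: their median correction is -2.2 kcal/mol, and four in five of them fall between -4.0 kcal/mol and -0.6 kcal/mol; the step told here lies inside that range. An estimate for a further step of the class: its electronic barrier with 2.2 kcal/mol taken off, give or take 1.8 kcal/mol; at least four counted steps in five bear that out. Checked on this step itself: 83.0 kcal/mol from the rule, 81.3 kcal/mol from the calculation, a distance of 1.7 kcal/mol, inside the margin.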